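Notes to self: one saddle point, several numbers called "the barrier". Start with the groups in `CO[C:2](=[CH2:5])[CH-:1][N+:9](C(F)F)=[CH2:7]>>CO[C:2]1=[CH:1][N:9](C(F)F)[CH2:7][CH2:5]1`. C2 carries a methoxy group and is double-bonded to the methylene end C5. Its other neighbour is C1, a carbon with one hydrogen and the formal negative charge. C1 is bonded to N9, which holds the formal positive charge, a difluoromethyl group and a double bond to the second methylene end, C7. So C5 and C7 are the two ends of a chain of five atoms: C5, C2, C1, N9, C7.

The step drawn here, read from left to right, is a 1,5-electrocyclisation of a C-vinyl azomethine ylide.

The new bond is C7-C5. In the drawing, C1-C2 rises to a double bond, C2-C5 drops to a single bond and N9-C7 drops to a single bond, and both formal charges are gone. The product `COC1=CN(C(F)F)CC1` is a five-membered ring with the methoxy group on one ring carbon and the difluoromethyl group on the ring nitrogen.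

What does it cost to reach the saddle point on the way to this ring? When somebody quotes that cost, which number do they mean, and how far does it move if the same structures are rescored at other levels or placed in a continuum solvent? And where does the step end up?

For these notes, the level is ωB97M-V/def2-TZVP//B3LYP-D3(BJ)/def2-SVP in the gas phase, the energies are given in electronic energy and a barrier is counted from the reactant at its lowest located minimum, unless something else is named. Closing C7-C5 costs an 8.0 kcal/mol barrier in electronic energy above the reactant at its lowest located minimum at ωB97M-V/def2-TZVP//B3LYP-D3(BJ)/def2-SVP in the gas phase.

Now the level of theory. One set of structures, the saddle point and the minima on both sides as optimised at B3LYP-D3(BJ)/def2-SVP, gives a barrier in electronic energy above the reactant at its lowest located minimum in the gas phase of 10.3 kcal/mol at B3LYP-D3(BJ)/def2-SVP, 9.1 kcal/mol at B3LYP-D3(BJ)/6-31G(d), 9.5 kcal/mol at M06-2X/6-31G(d), 10.2 kcal/mol at M06-2X/def2-TZVP and 8.0 kcal/mol at ωB97M-V/def2-TZVP.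

Each of the next comparisons starts from the level of the geometries. Going from B3LYP-D3(BJ)/def2-SVP to B3LYP-D3(BJ)/6-31G(d)//B3LYP-D3(BJ)/def2-SVP, in electronic energy in the gas phase, lowers the barrier, counted from the reactant at its lowest located minimum, by 1.2 kcal/mol. Next, going from B3LYP-D3(BJ)/def2-SVP to M06-2X/6-31G(d)//B3LYP-D3(BJ)/def2-SVP, in electronic energy in the gas phase, moves the barrier, counted from the reactant at its lowest located minimum, by 0.8 kcal/mol: the two values count as about the same. The remaining comparison: going from B3LYP-D3(BJ)/def2-SVP to M06-2X/def2-TZVP//B3LYP-D3(BJ)/def2-SVP, in electronic energy in the gas phase, moves the barrier, counted from the reactant at its lowest located minimum, by 0.1 kcal/mol: the two values count as about the same.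

The medium comes at the end. How far does a continuum solvent move the number? At B3LYP-D3(BJ)/def2-SVP, in electronic energy, a conductor-like polarizable continuum model of acetonitrile in place of the gas phase lowers the barrier, counted from the reactant at its lowest located minimum, by 1.5 kcal/mol. In the second model of that solvent, at B3LYP-D3(BJ)/def2-SVP, in electronic energy, the SMD (solvation model based on density) continuum model of acetonitrile in place of the gas phase lowers the barrier, counted from the reactant at its lowest located minimum, by 1.8 kcal/mol. Two models of another solvent remain. At B3LYP-D3(BJ)/def2-SVP, in electronic energy, a conductor-like polarizable continuum model of toluene in place of the gas phase moves the barrier, counted from the reactant at its lowest located minimum, by 0.7 kcal/mol: the two values count as about the same. Likewise, at B3LYP-D3(BJ)/def2-SVP, in electronic energy, the SMD (solvation model based on density) continuum model of toluene in place of the gas phase moves the barrier, counted from the reactant at its lowest located minimum, by 0.8 kcal/mol: the two values count as about the same.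

Where does the step lead? The step has a reaction energy of -48.1 kcal/mol in electronic energy between the minima at the two ends of the path at B3LYP-D3(BJ)/def2-SVP in the gas phase. The same step has a reaction energy of -55.4 kcal/mol in electronic energy between the minima at the two ends of the path at ωB97M-V/def2-TZVP//B3LYP-D3(BJ)/def2-SVP in the gas phase.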